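Reacting atoms and what they carry, read off the drawing: `O=[C:1]=[C:6](Cl)Cl.C1[CH:3]=[CH:2]1>>O=[C:1]1[C:6](Cl)(Cl)[C@@H:2]2C[C@H:3]12`. As drawn, from left to right, this step is a [2+2] cycloaddition of a ketene with an alkene to a cyclobutanone. The left-hand molecule, `O=[C:1]=[C:6](Cl)Cl`, is dichloroketene: C1 carries the oxygen and is double-bonded to C6, and C6 carries the two chlorines. The other molecule, `[CH:2]1=[CH:3]C1`, is cyclopropene, a three-membered ring in which C2 and C3 are joined by a double bond, each carries one hydrogen, and a methylene carbon bridges them. The product, `O=[C:1]1[C@H:3]2C[C@H:2]2[C:6]1(Cl)Cl`, is a bicyclic ketone: a four-membered ring of C1, C6, C2 and C3 shares its C3-C2 edge with a three-membered ring that holds the methylene carbon. C6-C2 is a new bond, and C1-C3 is a new bond. C6-C1 drops to a single bond. C3-C2 drops to a single bond. Electronic energies in the gas phase are used throughout; a reaction energy is the difference between the separate, relaxed molecules of the two sides; both levels are run on one set of geometries, from B3LYP-D3(BJ)/def2-SVP. At M06-2X/def2-TZVP this step's reaction energy is -65.1 kcal/mol; at ωB97M-V/def2-TZVP it is -68.1 kcal/mol, a shift of -3.0 kcal/mol. For this class (85 counted steps), the median shift is -2.9 kcal/mol and eight of ten fall between -3.6 kcal/mol and -2.5 kcal/mol; this step is among those counted and lies inside that span. Given a further step of the class, the reaction energy at ωB97M-V/def2-TZVP is estimated as the one at M06-2X/def2-TZVP less 2.9 kcal/mol, usually to within 0.7 kcal/mol, as far as that span reaches from the median; such a margin covers the move from one level to the other and says nothing of the error left at the second. Applied to this step, the rule turns -65.1 kcal/mol into -68.0 kcal/mol (less 2.9 kcal/mol); at ωB97M-V/def2-TZVP the calculation gives -68.1 kcal/mol, 0.1 kcal/mol away, inside the margin.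

How often such an estimate holds was counted on some computed cases of the class; for further cases it may hold less often.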